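Before any energy is quoted, what do the drawn structures themselves say? One reactant is `[N-:8]=[N+:7]=[O:6]`, a chain of three atoms with the negative formal charge drawn on the terminal nitrogen N8, the positive one on the central N7, and the oxygen O6 at the other end. The second reactant is `N#CCOC(=O)[CH:3]=[CH2:4]`. Its alkene has an unsubstituted methylene end, C4, and a carbon, C3, that bears the ester carbonyl. The ester oxygen carries a methylene group with a cyano group on it, several bonds away from the reacting atoms.

What has to happen to reach `N#CCOC(=O)[C@@H:3]1[N:8]=[N:7][O:6][CH2:4]1`? O6-C4 forms and N8-C3 forms, so the oxygen goes to the methylene end and the terminal nitrogen to the carbon next to the ester. C4-C3 and N7-O6 each drop to a single bond. In the product C3 has become a stereocentre.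

What does the saddle point look like? The reacting atoms form a ring of five atoms there, and the ester carbonyl is s-cis to the reacting C4-C3 double bond. Its geometry, and those of the minima on both sides, were optimised at B3LYP-D3(BJ)/def2-SVP in the gas phase; every other level is a single point on those geometries.

How high is the barrier, and how does the answer depend on the level that is asked? A convention must be fixed before that question can be taken up: what follows is electronic energy at B3LYP-D3(BJ)/def2-SVP in the gas phase wherever nothing else is named, with each barrier counted from the separated molecules.

Take the shifts one level at a time. What happens with the same functional name but another basis set and without the dispersion term? In the calculation, going from B3LYP-D3(BJ)/def2-SVP to B3LYP/6-31G(d)//B3LYP-D3(BJ)/def2-SVP, in electronic energy in the gas phase, raises the barrier, counted from the separated molecules, by 2.2 kcal/mol. And with the next level? Here going from B3LYP-D3(BJ)/def2-SVP to M06-2X/def2-TZVP//B3LYP-D3(BJ)/def2-SVP, in electronic energy in the gas phase, raises the barrier, counted from the separated molecules, by 6.8 kcal/mol. What of the remaining level? For this saddle point, going from B3LYP-D3(BJ)/def2-SVP to PBE0-D3(BJ)/def2-TZVP//B3LYP-D3(BJ)/def2-SVP, in electronic energy in the gas phase, raises the barrier, counted from the separated molecules, by 1.9 kcal/mol.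

With the shifts known, what are the barriers themselves? Computed in the same order of levels, on the geometries optimised at B3LYP-D3(BJ)/def2-SVP, the saddle point's and those of the minima on both sides, the barrier in electronic energy above the separated molecules in the gas phase comes to 23.3 kcal/mol at B3LYP-D3(BJ)/def2-SVP, 25.5 kcal/mol at B3LYP/6-31G(d), 30.1 kcal/mol at M06-2X/def2-TZVP and 25.2 kcal/mol at PBE0-D3(BJ)/def2-TZVP.

Where does the product lie relative to the two reactants? The geometry's own level yields a reaction energy in electronic energy between the separate, relaxed molecules of the two sides at B3LYP-D3(BJ)/def2-SVP in the gas phase that comes to -2.1 kcal/mol. The single point that comes next has a reaction energy in electronic energy between the separate, relaxed molecules of the two sides at B3LYP/6-31G(d)//B3LYP-D3(BJ)/def2-SVP in the gas phase that comes to -2.8 kcal/mol. The third level returns a reaction energy in electronic energy between the separate, relaxed molecules of the two sides at M06-2X/def2-TZVP//B3LYP-D3(BJ)/def2-SVP in the gas phase that comes to -5.0 kcal/mol. The fourth level finds a reaction energy in electronic energy between the separate, relaxed molecules of the two sides at PBE0-D3(BJ)/def2-TZVP//B3LYP-D3(BJ)/def2-SVP in the gas phase that comes to -6.0 kcal/mol.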